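I read the groups off the drawing: `O(C)c1ccc(Cn2c(c(N(C(c3c(ccc(NC(=O)Nc4ccc(C(F)(F)F)cc4)c3)C)=O)C[CH:2]=[CH2:7])[c:9]n2)N)cc1>>c1c(ccc(C)c1C(=O)N1c2c(N)n(n[c:9]2[CH2:7][CH:2]C1)Cc1ccc(OC)cc1)NC(Nc1ccc(cc1)C(F)(F)F)=O`. C9 is a pyrazole ring carbon, and it carries the unpaired electron. One neighbour of C9 is a ring nitrogen. The other is the ring carbon that bears the amide nitrogen. That amide nitrogen carries an aroyl group and the allyl group. C2 and C7 are the alkene carbons of the allyl group, and C7 is the terminal one. In kind, the step is a six-membered ring closure by an aryl radical onto an allyl group. C7-C9 is the new bond. C7-C2 turns into a single bond. In the product the unpaired electron sits on C2.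

Now I weigh what the structures promised. The forecaster reasoned that a reactive sigma radical should pull the electronic barrier down. The forecaster argued that the short tether should push the barrier back up. It also expected frozen rotations of the allyl chain to add an entropic cost. The forecaster expected a strongly exothermic closure and an early transition state. An early transition state should keep the forming bond long.

I commit to the geometry now. In the reactant I read C7-C2 measuring 1.32 Å in the path's first minimum. The saddle point shows C7-C9 of length 2.31 Å in the transition structure and C7-C2 measuring 1.35 Å at the saddle point. The forecast of 2.30 Å for C7-C9 was 0.01 Å too short. In the product I read C7-C9 measuring 1.50 Å at the path's end and C7-C2 measuring 1.49 Å in the path's last minimum.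

How high is the climb? Gas-phase free energy (Grimme's treatment of low modes, 298 K, 1 atm) is meant, measured from the minimum on the reactant side. The coordinates and energies rest on the neural network potential OrbMol v2. The calculation shows a 6.4 kcal/mol barrier. The blind forecast of 9.0 kcal/mol for the barrier turned out 2.6 kcal/mol too high. Where does the step land? The optimised structures give a reaction energy of -40.1 kcal/mol, from one end of the path to the other. A single starting conformer lies behind the barrier. The potential imitates ωB97M-V with def2-TZVPD.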